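`Fc1c(F)c(F)c([C:10]([CH:2]=[C:7]=[O:3])=[O:1])c(F)c1F.C[C:8]#[CH:6]>>C[c:8]1[o:1][c:10](-c2c(F)c(F)c(F)c(F)c2F)[cH:2][c:7](=[O:3])[cH:6]1`

`Brc1ccc([C:10]([CH:2]=[C:7]=[O:3])=[O:1])cc1.C[C:8]#[CH:6]>>C[c:8]1[o:1][c:10](-c2ccc(Br)cc2)[cH:2][c:7](=[O:3])[cH:6]1`

The two reactions drawn here belong to one class: read from left to right, each is a [4+2] cycloaddition of an alpha-oxoketene with an alkyne to a 4H-pyran-4-one.

The single change: C10 carries a pentafluorophenyl ring in the pentafluorophenyl member and a 4-bromophenyl ring in the 4-bromophenyl member. Every other atom of the two drawings is shared. Pentafluorophenyl has a fluorine on each of the five ring carbons that are not attached to C10; 4-bromophenyl has one bromine, on the ring carbon opposite the attachment point.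

Notes on the partners, good for both members. The alpha-oxoketene has a ketone carbon, C10, double-bonded to O1 and joined to C2; C2, C7 and O3 make up the ketene unit. The alkyne is propyne: C8 bears the methyl group, C6 bears a hydrogen.

Two bonds form, O1-C8 and C7-C6, and no bond breaks. C10-C2 rises to a double bond. O1-C10 drops to a single bond, and so does C2-C7. C8-C6 drops to a double bond.

The varied ring sits on C10, which forms no new bond and breaks none. C10 is next to O1, one end of the new O1-C8 bond.

The products are pyranones with a six-membered ring. Going round by label: O1, C8, C6, C7, C2, C10. O3 ends up as the ketone oxygen on C7, and the methyl group is on C8.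

All barriers here are electronic energies from one level, B3LYP-D3(BJ)/def2-SVP; no structure is optimised anew in the solvent model: the geometries are the gas-phase ones; a gap is called only where it is larger than 1.0 kcal/mol; either member's barrier starts from the separated molecules.

In the gas phase the barrier is 10.9 kcal/mol for the pentafluorophenyl member and 12.0 kcal/mol for the 4-bromophenyl member: the pentafluorophenyl member has the lower one, by 1.1 kcal/mol.

The barriers in a conductor-like polarizable continuum model of toluene are 12.1 kcal/mol for the pentafluorophenyl member and 13.3 kcal/mol for the 4-bromophenyl member, a gap of 1.2 kcal/mol with the pentafluorophenyl member as the lower.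

With the change of medium the pentafluorophenyl member's barrier moves by +1.2 kcal/mol and the 4-bromophenyl member's by +1.3 kcal/mol; with its sign, as the 4-bromophenyl member's barrier less the pentafluorophenyl member's, the gap reads +1.1 kcal/mol and then +1.2 kcal/mol: a move of 0.1 kcal/mol.

Across 299 counted pairs of 216 reactions in this class, the sizes of the moves have these medians: 1.4 kcal/mol for a barrier, 0.2 kcal/mol for a gap; for eight of ten gaps the move is 0.4 kcal/mol or less; the order that is called in the gas phase, in 196 pairs, stands in the conductor-like model of toluene in 181, is turned round in none and is too close to call in 15; this pair is one of those counted.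

As for a further pair of this class, the gap in the conductor-like model of toluene is estimated as the gap in the gas phase, plus or minus 0.4 kcal/mol in eight cases of ten; a single barrier is another matter: its median move, 1.4 kcal/mol, is at least twice the gap's, 0.2 kcal/mol; these numbers are on the change of medium alone, not on how true the continuum model is.

This pair's gap moves by 0.1 kcal/mol, within the 0.4 kcal/mol that eight of ten keep; the pentafluorophenyl member has the lower barrier in the gas phase and in the conductor-like model of toluene alike: the order holds.

How often such an estimate holds was counted on some computed cases of the class; for further cases it may hold less often.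

With the geometries unchanged, a better level, ωB97M-V/def2-TZVP, gives gas-phase barriers of 18.2 kcal/mol for the pentafluorophenyl member and 19.6 kcal/mol for the 4-bromophenyl member.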